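How far along its path does the saddle point of this step lie, and does this step go with its class?

Let us begin with the groups on the reacting atoms in `FC(F)(F)[C:8]#[N+:1][S-:2].CS[CH:5]=[CH2:7]>>CS[C@@H:5]1[S:2][N:1]=[C:8](C(F)(F)F)[CH2:7]1`. One partner, `FC(F)(F)[C:8]#[N+:1][S-:2]`, reacts through a chain of three atoms: C8, N1 and S2. C8 carries a trifluoromethyl group and is triple-bonded to N1. N1 bears a formal positive charge. S2, at the other end of the chain, bears a formal negative charge and has no further substituent. The other partner, `[CH2:7]=[CH:5]SC`, reacts through the two carbons of its double bond. C5 carries one hydrogen and a methylthio group, which places a sulfur directly on this alkene carbon, with a methyl group on that sulfur. C7 is a methylene end, with two hydrogens and no substituent.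

As drawn, from left to right, this step is a 1,3-dipolar cycloaddition of a nitrile sulfide to an alkene.

Now for the bonds themselves. Two bonds form, and each of them joins one partner to the other. C8-C7 forms between the carbon that bears the trifluoromethyl group and the methylene end. S2-C5 forms between the terminal sulfur and the carbon that bears the methylthio group. Within the partners, no bond breaks, but two bonds change as drawn: C7-C5 drops to a single bond, and C8-N1 goes from triple to double. The nitrogen-sulfur bond stays single as drawn.

The product `CS[C@H:5]1[CH2:7][C:8](C(F)(F)F)=[N:1][S:2]1` carries no formal charges and holds a five-membered ring. Walking round that ring, one meets S2, N1, C8, C7 and C5, and then S2 again. The trifluoromethyl group stays on C8, now a ring carbon double-bonded to N1. The methylthio group stays on C5, which now carries two sulfurs, S2 in the ring and the sulfur of that group, along with one hydrogen. As drawn, C5 is a stereocentre. C7 is now a ring methylene between C8 and C5.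

Energies are electronic, at B3LYP-D3(BJ)/def2-SVP in the gas phase, counted from the complex of the two partners; how far a bond has come means the share made of its change in Wiberg bond order between the path's two ends. The barrier comes to 3.6 kcal/mol, the reaction energy to -46.2 kcal/mol. The saddle point in numbers: C8-C7 2.24 Å (bond order 0.25) and S2-C5 3.32 Å (bond order 0.13). 19%: so far, on the mean, the two forming bonds have come at the saddle point; over 410 steps of the class, computed alike, the median is 27%, and the middle eight tenths run from 22% to 32%: this step lies under the lower end of that span. These steps split at their median reaction energy, -33.6 kcal/mol: the more downhill half has its saddle points at a median of 26%, the other half at 29%: in this class the bonds have come less far at the saddle points of the more downhill steps; this step is of the more downhill half. Its class beside two others computed alike, in the order of their median reaction energies; each gives that median and the median of how far the bonds have come at the saddle points: this step's own class, 410 steps: -33.6 kcal/mol, 27%; 53 steps of the kind a [2+2] cycloaddition of a ketene with an alkene to a cyclobutanone: -28.4 kcal/mol, 41%; 408 steps of the kind a cheletropic loss of sulfur dioxide from a 3-sulfolene to a diene: +1.1 kcal/mol, 54%. On a next step of this step's class allow for 5 points to either side of the class's median: eight of ten or more of its steps lie within that; less far the more downhill that next step is. For steps of this kind the more reliable ωB97M-V/def2-TZVP puts the reaction energy about 10 kcal/mol lower than B3LYP-D3(BJ)/def2-SVP does, which would make it about -56 kcal/mol for this step. ωB97M-V/def2-TZVP also gives this step a barrier of 7.6 kcal/mol. At ωB97M-V/def2-TZVP the median reaction energy for this step's class would be about -44 kcal/mol in place of -33.6 kcal/mol. At ωB97M-V/def2-TZVP the median reaction energy for the cheletropic loss of sulfur dioxide from a 3-sulfolene to a diene would be about +14 kcal/mol in place of +1.1 kcal/mol.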